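`C/[N:1]=[C:5](\C)[O:7][c:4]1ccccc1[N+](=O)[O-]`

Both molecules are drawn around one reacting core: an aryl ring whose carbon C4 carries O7, with O7 joined to C5, C5 joined by a double bond to N1, a methyl group on C5 and a methyl group on N1. The nitro member is `C/N=C(\C)Oc1ccccc1[N+](=O)[O-]`, and the propanoyl member is `CCC(=O)c1ccccc1O/C(C)=N/C`. In each, the aryl ring moves from oxygen to nitrogen, as the labelled nitro case displays: `C/[N:1]=[C:5](\C)[O:7][c:4]1ccccc1[N+](=O)[O-]>>C[N:1]([C:5](C)=[O:7])[c:4]1ccccc1[N+](=O)[O-]`. C4-N1 forms and C4-O7 breaks, while O7-C5 rises to a double bond and C5-N1 drops to a single bond.

The two molecules differ in one group, the substituent on the ring carbon next to C4. It is a nitro group in one member and a propanoyl group in the other. That group therefore sits beside a reacting atom, and none of its own atoms appears among the bonds that change.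

The forecaster pictured N1 attacking C4 as in a substitution on an activated ring. It reasoned that the ring would have to accept negative charge at C4 and at the positions ortho and para to it, though it was mistaken about C4, which in such a substitution turns tetrahedral and leaves the charge to the ortho and para positions. It reasoned that an ortho group able to pull electron density from those positions should stabilise the transition state. The forecaster judged the nitro group to be the stronger acceptor because it could spread the charge over both of its oxygen atoms. To the forecaster, the propanoyl group would be a weaker sink with a single carbonyl oxygen. The forecaster expected the nitro member to have the lower barrier and guessed a definite gap between the two.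

Energies are given in electronic energy at ωB97M-V/def2-TZVP//B3LYP-D3(BJ)/def2-SVP in the gas phase, unless something else is named, and a barrier is counted from the reactant at its lowest located minimum. The blind forecast that the nitro member would have the lower barrier holds: the barrier in electronic energy above the reactant at its lowest located minimum at ωB97M-V/def2-TZVP//B3LYP-D3(BJ)/def2-SVP in the gas phase for the propanoyl member, 34.4 kcal/mol, is higher than that for the nitro member, 32.1 kcal/mol. On the size of the gap, the blind forecast of 5.0 kcal/mol for the gap by which the nitro member would lie below the other, both barriers taken in electronic energy above the reactant at its lowest located minimum at ωB97M-V/def2-TZVP//B3LYP-D3(BJ)/def2-SVP in the gas phase, came out 2.7 kcal/mol too large. Set side by side, the barrier in electronic energy above the reactant at its lowest located minimum at ωB97M-V/def2-TZVP//B3LYP-D3(BJ)/def2-SVP in the gas phase of the nitro member lies 2.3 kcal/mol below that of the propanoyl member.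

The transition states come next, and charges are IAO charges and bond orders are Wiberg bond orders in the IAO basis, at B3LYP-D3(BJ)/def2-SVP. The changed group stands next to C4. The bonds at that carbon are C4-N1 and C4-O7, and the question is how far each has come in each member. At the transition state of the nitro member, C4-N1 is further along than C4-O7. At the transition state of the propanoyl member, C4-N1 is further along than C4-O7. Along the path, the transition state is central in both members. The two members are about the same in the mean share of their change in bond order that the two forming and breaking bonds have made, the charge on C4, the charge on O7, the charge on N1 and the synchronicity, all at the transition state.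

The step ends with N1 on the ring and C5 bearing a double bond to O7, as in `CC(=O)N(C)c1ccccc1[N+](=O)[O-]` and `CCC(=O)c1ccccc1N(C)C(C)=O`. Comparing those two ends, the reaction energy in electronic energy between the separate, relaxed molecules of the two sides at ωB97M-V/def2-TZVP//B3LYP-D3(BJ)/def2-SVP in the gas phase for the nitro member, -17.1 kcal/mol, is higher than that for the propanoyl member, -18.9 kcal/mol. A final comparison returns to the barriers, and the barrier in electronic energy above the reactant at its lowest located minimum at B3LYP-D3(BJ)/def2-SVP in the gas phase for the propanoyl member, 33.7 kcal/mol, is higher than that for the nitro member, 31.2 kcal/mol.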